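How far, and which way, is the barrier of the step below corrected, and what margin does a further step of its class need?

Drawn as `[H]/N=[C:3]([OH:1])/[CH:5]=[C:6](\C)O>>C[C:6](O)([OH:1])[CH:5]=[C:3]=N`, the reactant carries a hydroxyl group, O1, and an imine nitrogen on C3, and a second hydroxyl group and a methyl group on C6. In this step, as in every member of its class, a carbon-oxygen bond forms, a carbon-oxygen bond breaks, a carbon-carbon single bond becomes a double bond and a carbon-carbon double bond becomes a single bond; the members are steps that start from one molecule, all from two public data sets and recomputed here. Membership goes by the changing bonds and by which of them share an atom, not by what else the molecule bears; the largest member has 10 non-hydrogen atoms.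

The backbone of the reactant runs from the nitrogen through C3 and C5 to C6 and ends in the methyl group. The nitrogen and C5 each carry one hydrogen. C3 and C6 are both bonded to C5 and not to each other. O1 changes its carbon: C3-O1 breaks and C6-O1 forms in the same step. C6-C5 drops to a single bond and C3-C5 rises to a double bond. At the saddle point, O1, C3, C5 and C6 form a ring of four atoms. In the product, C6 now bears two hydroxyl groups and the methyl group beside its single bond to C5, and C3 now bears two double bonds, one to C5 and one to the nitrogen, and no oxygen.

The two barriers are taken from the minimum at the reactant end of the path; one level serves throughout, B3LYP-D3(BJ)/def2-SVP in the gas phase, for geometries and harmonic frequencies too; in this class one molecule passes through the saddle point. The energy that vibrations keep at absolute zero, the zero-point energy, differs between starting point and saddle point: that difference is added to the electronic barrier. This step's barrier is 60.5 kcal/mol in electronic energy and 58.0 kcal/mol with zero-point energy: a correction of -2.5 kcal/mol. Among 284 steps of this class the correction runs from -3.2 kcal/mol to -1.6 kcal/mol in four cases of five, with -2.5 kcal/mol as its median; the step told here lies inside that range. For a further step of the class: its electronic barrier less 2.5 kcal/mol, margin 0.9 kcal/mol: enough in at least four of five counted steps. Checked on this step itself: 58.0 kcal/mol from the rule, 58.0 kcal/mol from the calculation, a distance of 0.0 kcal/mol, inside the margin.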